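`[CH:8]#[N+:5][S-:6].CO[C:7]1=[CH:3]CCCC1=O>>CO[C@@:7]12C(=O)CCC[C@@H:3]1[CH:8]=[N:5][S:6]2`

`C[C:8]#[N+:5][S-:6].CO[C:7]1=[CH:3]CCCC1=O>>CO[C@@:7]12C(=O)CCC[C@@H:3]1[C:8](C)=[N:5][S:6]2`

The two reactions shown share their class: either one, taken from left to right as drawn, is a 1,3-dipolar cycloaddition of a nitrile sulfide to an alkene.

The single change between the two structures is the group on C8: a hydrogen atom in the hydrogen member, a methyl group in the methyl member. On each side of each reaction this group stands directly on C8, one of the atoms whose bonds change. The left-hand side of both members holds two molecules. One is the nitrile sulfide, a chain of C8, N5 and S6 with a triple bond C8-N5, a positive formal charge on N5 and a negative one on S6. The other is a six-membered ring ketone whose alkene C3-C7 carries a methoxy group on C7, and C7 is the ring atom next to the carbonyl carbon. The right-hand side holds one molecule, with no formal charges. It has two bonds that the left-hand side lacks, C8-C3 and S6-C7. No bond is gone outright: C8-N5 is a double bond there, and C3-C7 drops to a single bond. A new five-membered ring of sulfur, nitrogen and three carbons shares one bond with the six-membered ring.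

The structures of reactants and products were optimised once, in the gas phase, and both media use them; lower means further towards the negative; at 1.0 kcal/mol or less apart, two reaction energies are too close to call; neither the kind of energy nor the level changes: each number is an electronic reaction energy at B3LYP-D3(BJ)/def2-SVP; a reaction energy is, for both members, the difference between the separate, relaxed molecules of the two sides, left-hand side subtracted from right-hand side.

In the gas phase the reaction energy of the hydrogen member is -41.5 kcal/mol and that of the methyl member -39.1 kcal/mol, so that the hydrogen member lies 2.4 kcal/mol lower.

For the reaction energy in a conductor-like polarizable continuum model of acetonitrile the calculation returns -36.5 kcal/mol for the hydrogen member and -32.7 kcal/mol for the methyl member: a difference of 3.8 kcal/mol, and the hydrogen member lies lower.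

On paper, the methyl member's reaction forwards and the hydrogen member's backwards add up to an exchange, whose energy is the methyl member's reaction energy less the hydrogen member's.

The shifts from the gas phase to the conductor-like model of acetonitrile are +5.0 kcal/mol (the hydrogen member) and +6.4 kcal/mol (the methyl member); the difference between the two changes by 1.4 kcal/mol, from +2.4 kcal/mol to +3.8 kcal/mol.

The count for this class covers 1,131 pairs built from 621 reactions: the median shift of a reaction energy is 2.7 kcal/mol in size, the median change of a difference 0.8 kcal/mol; eight in ten differences change by 1.6 kcal/mol or less; a lower member can be named in the gas phase in 879 pairs: in the conductor-like model of acetonitrile the same member is lower in 811, the other in 2, and the call is too close in 66; this pair was itself counted.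

On a further pair from this class, the difference in the gas phase is kept as the estimate in the conductor-like model of acetonitrile, with 1.6 kcal/mol either way covering eight cases out of ten; the lower member stays the lower in 811 of 879 pairs that can be ranked; single reaction energies are shifted at least twice as much, 2.7 kcal/mol against 0.8 kcal/mol in the median; what is measured is the change of medium, not the error of the continuum model.

For this pair the rule is off by 1.4 kcal/mol, a miss within the 1.6 kcal/mol that covers eight pairs in ten; the ranking is the same both times: the hydrogen member lies lower in the gas phase and in the conductor-like model of acetonitrile.

How often such an estimate holds was counted on some computed cases of the class; for further cases it may hold less often.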